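Begin with the groups next to the metal, and read them off this step: `C[C@@H](C=O)[C@@H]1[C@@]2(C)C(=C[C@@H](O)C[C@@H]2C)CC[C:7]1=[O:3].[FeH2:9]<-1<-2(<-[P:6](C)(C)CC[NH:4]2CC[P:1]1(C)C)<-[C-]#[O+]>>C[C@@H](C=O)[C@@H]1[C@@]2(C)C(=C[C@@H](O)C[C@@H]2C)CC[C@@H:7]1[O-:3].[FeH+:9]<-1<-2(<-[C-]#[O+])<-[P:1](CC[NH:4]2CC[P:6]1(C)C)(C)C`. What holds the iron? At the start Fe9 bears carbon monoxide and an amine pincer with two dimethylphosphino arms. You also find the hydrides H9a and H9b on Fe9, and H4 on N4. The other partner is a ring ketone, with O3 on C7, and it carries an aldehyde and a hydroxyl group as well. At the start the two drawn molecules lie together as one complex. In kind, the step is a hydride transfer from iron to a carbonyl carbon, which gives an ion pair. By the drawing, C7-H9b forms while Fe9-H9b breaks. A neural network potential named OrbMol v2 provided the energies and coordinates. And where does the step stop? The step ends at an ion pair, in which O3 is held by H4 on N4.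

The forecaster saw the drawing, the kind of step, the method and a note on the starting form, and no number. The forecaster took H9b to be loose and very hydridic, pushed by the other hydride H9a, the two electron-rich phosphorus arms and the amine, with the single carbon monoxide offsetting only part of that. The forecaster judged the ketone less willing, reasoning that C7 was a ring carbonyl beside a crowded, branched ring carbon, less electrophilic than the nearby aldehyde, although the small methyl groups on phosphorus left room around the metal. As charge built on O3, the amine hydrogen H4 was thought to bond to it, and this hydrogen bond was judged the main support of both the saddle point and the ion pair. With nothing around the pair, separating charge had to cost energy, but a tight contact was taken to keep that cost modest. The step was therefore pictured as mildly uphill, with a barrier paid for by charge separation before the hydrogen bond had fully developed. The forecaster also reasoned that an uphill step pointed to a somewhat late saddle point, with Fe9-H9b stretched and H9b already well on its way to C7.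

Now turn to the calculation. All three points were computed with paired spins, as a singlet. OrbMol v2 was fitted to ωB97M-V/def2-TZVPD, and a small network trained at that level on similar steps corrected the electronic energies. The electronic energies include no zero-point energy, and a hydrogen moves in this step. Counting starts at the starting minimum, in gas-phase electronic energy. The step crosses an activation barrier of 8.9 kcal/mol. The start is one located arrangement of the partners, in one conformer, which need not be the lowest. Counted from the start, the final form is 5.0 kcal/mol higher. From the final form you then face an activation barrier of 3.9 kcal/mol for the way back. The forecast of 11.0 kcal/mol for the barrier was 2.1 kcal/mol too high. The guess for end minus start, 6.0 kcal/mol, lay 1.0 kcal/mol too high.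

And the geometry? At the top of the barrier C7-H9b is 1.60 Å, and Fe9-H9b stands at 1.65 Å at the top of the barrier. For C7-H9b in the transition state the guess, 1.60 Å, equals what was computed, and the guess for Fe9-H9b at the saddle point, 1.70 Å, ended up 0.05 Å too long. O3···H4 is 1.81 Å at the top of the barrier, and at the top of the barrier N4-H4 reads 1.03 Å. O3-C7 measures 1.26 Å at the top of the barrier. Fe9-H9a is 1.54 Å at the top of the barrier, and Fe9-N4 is 2.06 Å at the top of the barrier. Fe9-P1 reads 2.18 Å at the top of the barrier, and Fe9-P6 comes to 2.19 Å at the top of the barrier. At the end H9b still bridges to Fe9, a contact that is not drawn. Only this one step of the cycle was calculated. Bond lengths at the start and the end are left out, as too few were checked.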